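`C/[N+:7]([CH2-:4])=[CH:2]/[C:8](C)=[O:5].CO[C:6]#[CH:1]`

I have to make two bonds, C2-C6 and C4-C1, and break none, in `C/[N+:7]([CH2-:4])=[CH:2]/[C:8](C)=[O:5].CO[C:6]#[CH:1]>>CO[C:6]1=[CH:1][CH2:4][N:7](C)[C@H:2]1[C:8](C)=[O:5]`. As drawn, from left to right, this step is a 1,3-dipolar cycloaddition of an azomethine ylide to an alkyne.

Now I read the structures. In `[CH2-:4]/[N+:7](C)=[CH:2]\[C:8](C)=[O:5]`, N7 carries the positive charge and a methyl group. C4 is a methylene end with the negative charge, bonded to N7. C2 is double-bonded to N7 and bears the acetyl group, with C8 as its carbonyl carbon and O5 as its oxygen. In `[CH:1]#[C:6]OC`, C6 carries the methoxy group and C1 is the terminal carbon with its hydrogen. C6-C1 is a triple bond there and a double bond in `CO[C:6]1=[CH:1][CH2:4][N:7](C)[C@H:2]1[C:8](C)=[O:5]`, where C2-N7 has dropped from a double to a single bond. So C2 ends up joined to C6, and C4 to C1. I count round the product: C6, C1, C4, N7, C2. That is a five-membered ring, closed by the two new bonds.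

That settles the drawing. I turn to the energy. I take one saddle point and the minima on both sides, all optimised at B3LYP-D3(BJ)/def2-SVP. Every other level is a single point on those geometries. At the saddle point, the acetyl carbonyl group is s-cis to the reacting C2-N7 double bond. Two things are open. What does each other level do to the barrier? And how high is the barrier at each level? Unless the sentence names something else, read every energy as electronic energy at B3LYP-D3(BJ)/def2-SVP in the gas phase and every barrier as measured from the separated molecules.

I start with the shifts, and my reference is the geometry's own level. I begin with the two levels whose names start like that one. In electronic energy in the gas phase, the change from B3LYP-D3(BJ)/def2-SVP to B3LYP/6-31G(d)//B3LYP-D3(BJ)/def2-SVP raises the barrier, counted from the separated molecules, by 6.8 kcal/mol. In electronic energy in the gas phase, the change from B3LYP-D3(BJ)/def2-SVP to B3LYP-D3(BJ)/def2-TZVP//B3LYP-D3(BJ)/def2-SVP raises the barrier, counted from the separated molecules, by 3.4 kcal/mol. The basis set now stays the same for the three remaining levels, and the name in front of it changes each time. In electronic energy in the gas phase, the change from B3LYP-D3(BJ)/def2-SVP to M06-2X/def2-TZVP//B3LYP-D3(BJ)/def2-SVP raises the barrier, counted from the separated molecules, by 3.7 kcal/mol. I note that and take the next name. In electronic energy in the gas phase, the change from B3LYP-D3(BJ)/def2-SVP to PBE0-D3(BJ)/def2-TZVP//B3LYP-D3(BJ)/def2-SVP raises the barrier, counted from the separated molecules, by 1.9 kcal/mol. One level remains. In electronic energy in the gas phase, the change from B3LYP-D3(BJ)/def2-SVP to ωB97M-V/def2-TZVP//B3LYP-D3(BJ)/def2-SVP raises the barrier, counted from the separated molecules, by 2.9 kcal/mol.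

Those are the shifts. Now I want the barriers themselves, in that same order of levels, with the geometry's own level in front. How high is the saddle point at each one? On the geometries optimised at B3LYP-D3(BJ)/def2-SVP, the saddle point's and those of the minima on both sides, the barrier in electronic energy above the separated molecules in the gas phase comes to 2.0 kcal/mol at B3LYP-D3(BJ)/def2-SVP, 8.8 kcal/mol at B3LYP/6-31G(d), 5.4 kcal/mol at B3LYP-D3(BJ)/def2-TZVP, 5.7 kcal/mol at M06-2X/def2-TZVP, 3.9 kcal/mol at PBE0-D3(BJ)/def2-TZVP and 4.9 kcal/mol at ωB97M-V/def2-TZVP.

One more question remains: how far apart in energy do the two sides lie at each level? I keep the same order. The geometry's own level comes first, with a reaction energy of -76.9 kcal/mol between the separate, relaxed molecules of the two sides, in electronic energy at B3LYP-D3(BJ)/def2-SVP in the gas phase. Then stands a reaction energy of -72.0 kcal/mol between the separate, relaxed molecules of the two sides, in electronic energy at B3LYP/6-31G(d)//B3LYP-D3(BJ)/def2-SVP in the gas phase. Next comes a reaction energy of -69.0 kcal/mol between the separate, relaxed molecules of the two sides, in electronic energy at B3LYP-D3(BJ)/def2-TZVP//B3LYP-D3(BJ)/def2-SVP in the gas phase. I write down a reaction energy of -74.5 kcal/mol between the separate, relaxed molecules of the two sides, in electronic energy at M06-2X/def2-TZVP//B3LYP-D3(BJ)/def2-SVP in the gas phase. Beside it goes a reaction energy of -80.0 kcal/mol between the separate, relaxed molecules of the two sides, in electronic energy at PBE0-D3(BJ)/def2-TZVP//B3LYP-D3(BJ)/def2-SVP in the gas phase. The list closes with a reaction energy of -79.6 kcal/mol between the separate, relaxed molecules of the two sides, in electronic energy at ωB97M-V/def2-TZVP//B3LYP-D3(BJ)/def2-SVP in the gas phase.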